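The case discussed here is the step `C([C@@H]([N:6](CC=C)CC=C)CN1CC1)(=O)N.c1(F)ccc([CH2:8][Br:1])cc1>>NC(=O)[C@@H]([N+:6](CC=C)(CC=C)[CH2:8]c1ccc(cc1)F)CN1CC1.[Br-:1]`. The forecaster reasoned that N6 would attack C8 from the back while bromide left, and that two neutral molecules would become an ammonium cation and a bromide anion. It thought that nothing around the molecules would stabilise this separation of charge. The transition state should then be strongly polarised, with the carbon-bromine bond well stretched. The forecaster reasoned that the two allyl arms and the branched carbon on N6 would hinder close approach. It also judged that the nearby amide would make the lone pair of N6 slightly less basic. Both effects should raise the barrier and should keep the forming bond somewhat long. Several features were expected to offset them: a primary benzylic carbon open to attack, an aromatic ring beside the reacting centre and a good leaving group. The forecaster expected the amide hydrogens to reach the departing bromide and to stabilise its growing negative charge. It assumed that the substrate could fold to allow this at some entropic cost. Bringing two molecules together at standard pressure should add a further free-energy cost on top of the electronic barrier. The forecaster expected the forming N6-C8 bond at the saddle point to stay noticeably longer than in the product. It expected the carbon-bromine bond to stretch clearly beyond its reactant length.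

Read from the drawn structures alone, N6-C8 forms, C8-Br1 breaks, and the neutral reactants give a cationic nitrogen and a bromide anion. The drawing shows a substitution of halide by a tertiary amine. OrbMol v2 (a neural network potential) provided both geometries and energies. Throughout, energies are gas-phase free energy (Grimme's treatment of low modes, at 298 K and 1 atm), measured from the separated molecules, if nothing else is said. For this step the calculation returns a barrier of 41.3 kcal/mol. The blind forecast of 30.0 kcal/mol for the barrier turned out 11.3 kcal/mol too low. The barrier rests on one initial conformer.

The structure of the saddle point comes next. Bond orders (Wiberg) and charges are those of GFN2-xTB. The three reacting atoms stand with N6-C8-Br1 at 154° in the transition structure. The two changing bonds show an N6-C8 bond order of 0.36 in the transition state and a C8-Br1 bond order of 0.41. For the breaking bond, the fluorobenzyl bromide has C8-Br1 of length 1.96 Å in the path's first minimum. The saddle point has C8-Br1 measuring 2.66 Å in the transition structure. The guess of 2.55 Å for C8-Br1 lay 0.11 Å too short. For the forming bond, the product has N6-C8 of length 1.53 Å at the end of the path. The saddle point has N6-C8 of length 2.03 Å in the transition state. The forecast of 2.08 Å for N6-C8 was 0.05 Å too long. The potential mimics ωB97M-V with def2-TZVPD.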